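`C/[N+:1]([CH2-:9])=[CH:5]/C#N.CO[CH:6]=[CH2:7]`

Two new bonds have to be made, C5-C6 and C9-C7, and no bond is broken outright. The partners are `C/[N+:1]([CH2-:9])=[CH:5]/C#N` and `CO[CH:6]=[CH2:7]`. In the ylide, N1 carries the formal positive charge and a methyl group; on one side it is joined to the methylene carbon C9, which carries the formal negative charge, and on the other side it is doubly bonded to C5, the carbon that bears the cyano group. In the alkene, C6 bears the methoxy group and C7 is the unsubstituted methylene end. C5 joins C6 and C9 joins C7, so the cyano-bearing and the methoxy-bearing carbons become neighbours in the product `CO[C@H:6]1[C@H:5](C#N)[N:1](C)[CH2:9][CH2:7]1`. As the ring closes, C6-C7 and N1-C5 each drop to a single bond. The product ring has five members: N1, C9, C7, C6 and C5. The saddle point located for this addition has the endo shape. All stationary points, the saddle point and the minima on both sides, were optimised once, and each further level is a single point on those structures. How high is the barrier of this step, what energy is set free, and by how much does each number depend on the level named with it? For the energies, the level is B3LYP-D3(BJ)/def2-SVP in the gas phase and the energies are given in electronic energy, unless something else is named; a barrier is counted from the separated molecules. At the geometry's own level the calculation finds a barrier in electronic energy above the separated molecules at B3LYP-D3(BJ)/def2-SVP in the gas phase that comes to 0.4 kcal/mol. The ring closure comes with a -52.9 kcal/mol reaction energy in electronic energy between the separate, relaxed molecules of the two sides at B3LYP-D3(BJ)/def2-SVP in the gas phase. The next level yields a barrier in electronic energy above the separated molecules at M06-2X/def2-TZVP//B3LYP-D3(BJ)/def2-SVP in the gas phase that comes to 4.8 kcal/mol. Set against the starting value, in electronic energy in the gas phase, the change from B3LYP-D3(BJ)/def2-SVP to M06-2X/def2-TZVP//B3LYP-D3(BJ)/def2-SVP raises the barrier, counted from the separated molecules, by 4.3 kcal/mol. The product side then stands at a -55.7 kcal/mol reaction energy in electronic energy between the separate, relaxed molecules of the two sides at M06-2X/def2-TZVP//B3LYP-D3(BJ)/def2-SVP in the gas phase. The remaining level returns a barrier in electronic energy above the separated molecules at ωB97X-D/def2-TZVP//B3LYP-D3(BJ)/def2-SVP in the gas phase that comes to 5.6 kcal/mol. Here in electronic energy in the gas phase, the change from B3LYP-D3(BJ)/def2-SVP to ωB97X-D/def2-TZVP//B3LYP-D3(BJ)/def2-SVP raises the barrier, counted from the separated molecules, by 5.1 kcal/mol. For the ring closure this last level has a -57.4 kcal/mol reaction energy in electronic energy between the separate, relaxed molecules of the two sides at ωB97X-D/def2-TZVP//B3LYP-D3(BJ)/def2-SVP in the gas phase.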